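On seeing `c1ncncc1[C@]([OH:9])(C1CC1)c1sccc1.Cn1c[n+:8](cc1)[C:6](=O)C.CC(C(=O)[O-:1])C>>s1cccc1[C@](C1CC1)([O:9][C:6](C)=O)c1cncnc1.C(C)(C(=O)[OH:1])C.n1(cc[n:8]c1)C`, the forecaster thought of the acetyl methylimidazolium as a strongly activated acyl donor. What happens here is an acyl transfer from an acyl imidazolium ion to an alcohol, with a carboxylate taking the proton. Read off the structures, O9-C6 and H9-O1 form, while C6-N8 and O9-H9 break.

The forecaster reasoned that C6-N8 would be long and weak for an amide-like link because the positive ring nitrogen could not donate into the carbonyl. It argued that the neutral heterocycle would be a stable leaving group, so the bond should stretch early. The forecaster expected C6-N8 to be stretched at the saddle point, with expulsion of the leaving group only partly advanced once the oxygen had engaged.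

The forecaster pictured the reactants in the gas phase as a tightly bound ion pair, and it reasoned that part of their electrostatic stabilisation would have to be reorganised. The forecaster reasoned that the cyclopropyl group and the two aromatic rings on the carbinol carbon would obstruct the approach of O9 to C6. Both effects should raise the barrier. It judged that this obstruction would keep O9-C6 stretched beyond a normal single bond at the saddle point.

The forecaster argued that the carboxylate would make the oxygen strongly nucleophilic as H9 moved. The pyrimidine ring should increase the acidity of the hydroxyl group, and charge annihilation should provide a strong driving force. These effects should lower the barrier.

Geometries and energies are those of a neural network potential named OrbMol v2. The potential imitates ωB97M-V/def2-TZVPD. A small network trained on similar steps at the potential's target DFT level corrected the electronic energies. Counting starts at the reactant-side minimum, with gas-phase electronic energy; at the reactant end the molecules form a single complex. The step has a reaction energy of -9.4 kcal/mol from start to end of the path, the products staying together as one complex. The climb comes out as a barrier of 14.7 kcal/mol; the blind forecast of 17.0 kcal/mol for the barrier ended up 2.3 kcal/mol too high. One arrangement and conformer of the partners was followed, and a lower one is not ruled out.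

The bond orders are Wiberg values, computed with GFN2-xTB. The two bonds of the proton frame the comparison: O9-H9 at 1.01 Å at the path's start and H9-O1 at 0.98 Å at the end of the path. The saddle point carries O9-H9 of length 1.41 Å at the saddle and H9-O1 at 1.07 Å at the saddle point. The same two links show an O9-H9 bond order of 0.20 and an H9-O1 bond order of 0.63.

The ester link appears with an O9-C6 distance of 1.37 Å at the end of the path. The saddle-point picture holds an O9-C6 bond order of 0.32 in the transition state. Its geometry shows O9-C6 measuring 1.99 Å at the saddle; the forecast of 1.75 Å for O9-C6 proved 0.24 Å too short.

The bond to the leaving nitrogen appears as C6-N8 at 1.45 Å at the reactant end of the path. Next comes a C6-N8 bond order of 0.82 at the saddle. The optimised structure shows C6-N8 at 1.51 Å at the transition state; the forecast of 1.65 Å for C6-N8 lay 0.14 Å too long. Zero-point energy is missing from the electronic energies, while a hydrogen moves in this step. At the end of this path the imidazole has left the carbon; a shallow tetrahedral adduct on the way is not ruled out at the reference level.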